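Let us start with what the forecaster had on the board, and what it lacked. It had the two drawn structures, `[H]/N=C/[c:3]1o[n:1][c:8](N)[cH:5]1` on the left and `[H]/N=C/[C:3]12O[N:1]1[C:8](N)=[CH:5]2` on the right, the list of bonds that change, and the method to be used. It had no energy, no length and no bond order from the calculation.

What do the drawings say to anybody? On the left we have a five-membered ring holding an oxygen next to N1, with an amino group on C8 and an imine side chain on C3. C3 and N1 are both joined to the ring oxygen and are unbonded to each other. On the right C3-N1 forms. That new bond cuts the old ring in two, so we get a three-membered ring of C3, the oxygen and N1, fused to a four-membered ring of C3, N1, C8 and C5.

Now the reasoning from the structures alone. The forecaster reasoned that the delocalised five-membered ring would have to be given up and bent into a fused bicyclic skeleton. It thought that the amino group and the imine would do nothing against that central cost. The forecaster expected the product to lie well above the reactant in energy, so the saddle point should look like the product. It pictured C3 and N1 as already pushed close to bonding distance at the top, and it expected a late transition state. The barrier, the forecaster argued, should be what it costs to deform such a ring into that framework.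

We turn to the computed geometry, beginning with the one bond that forms. The optimised saddle point shows a C3-N1 distance of 1.87 Å at the transition state, and the path ends with a C3-N1 distance of 1.46 Å at the product end of the path. On that length, the blind forecast of 1.85 Å for C3-N1 at the transition state was 0.02 Å too short, which counts as a hit.

Distance is one gauge; how much bond is there is another, and for that we need a convention: bond orders are Wiberg bond orders in the IAO basis and charges are IAO charges, at B3LYP-D3(BJ)/def2-SVP. At the top of the path we find a bond order of 0.41 for C3-N1 at the transition state, and C3-N1 stands at 36% of its change in bond order. Around the four-membered ring in the making, the calculation finds a bond order of 1.09 for C3-C5, a bond order of 1.44 for C8-C5 and a bond order of 1.07 for C8-N1. The charges on the two atoms that join are worth a look as well. C3 goes from a charge of 0.18 e on C3 at the reactant end of the path to a charge of 0.40 e on C3 at the transition state. For its partner we have a charge of -0.20 e on N1 at the reactant end of the path and then a charge of -0.33 e on N1 at the transition state. As for the shape of the path, the path has a single stage. Where on that path does the saddle point stand? The blind forecast that the transition state would be late does not hold: this is an early transition state.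

That leaves the energies, and again a convention comes before them: barriers are counted from the minimum at the reactant end of the path; unless something else is named they are given in electronic energy, in the gas phase, at ωB97M-V/def2-TZVP//B3LYP-D3(BJ)/def2-SVP. Between the two ends we get a 66.8 kcal/mol reaction energy in electronic energy between the minima at the two ends of the path at ωB97M-V/def2-TZVP//B3LYP-D3(BJ)/def2-SVP in the gas phase. The climb to the saddle point comes out as a barrier of 89.7 kcal/mol in electronic energy above the minimum at the reactant end of the path at ωB97M-V/def2-TZVP//B3LYP-D3(BJ)/def2-SVP in the gas phase. Set against this number, the blind forecast of 58.0 kcal/mol for the barrier in electronic energy above the minimum at the reactant end of the path at ωB97M-V/def2-TZVP//B3LYP-D3(BJ)/def2-SVP in the gas phase was 31.7 kcal/mol too low.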